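Student: In `CC[C@@:9]1(c2ccc(F)cc2)[CH2:2][C:3](=O)[O:5]1>>CC[C:9](c1ccc(F)cc1)=[O:5].O=[C:3]=[CH2:2]`, which bonds have to be made and broken, and what happens at each labelled atom?

Tutor: Start with the bonds. Two bonds must break, C2-C9 and O5-C3. The pairs that stay joined, C2-C3 and C9-O5, each rise to a double bond. As drawn, from left to right, this step is a [2+2] cycloreversion of a beta-lactone to a ketene and a carbonyl compound.

Now look at what sits at these atoms in the reactant, `CC[C@@:9]1(c2ccc(F)cc2)[CH2:2][C:3](=O)[O:5]1`. It holds a four-membered ring made of C9, C2, C3 and O5. O5 is the ring oxygen, joined to C9 on one side and to C3 on the other. C3 is the carbonyl carbon of the ring: it carries a doubly bonded oxygen outside the ring, along with O5 and C2. C2 is a methylene carbon between C3 and C9, with two hydrogens and no other substituent. C9 is a quaternary stereocentre: besides O5 and C2, it carries an ethyl group and a phenyl ring with fluorine para to the point of attachment. The ethyl group and the aryl ring appear unchanged on the product side.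

Breaking the ring gives two molecules. One is the ketone `CC[C:9](=[O:5])c1ccc(F)cc1`, in which C9 is a stereocentre no longer: it now bears a double bond to O5, with the ethyl group and the aryl ring as its other two substituents. The other is ketene, `[CH2:2]=[C:3]=O`, in which C3 now bears double bonds to C2 and to its oxygen, and C2 carries its two hydrogens.

Geometries from B3LYP-D3(BJ)/def2-SVP; on them electronic energies in the gas phase, barriers from the reactant at its lowest located minimum. From B3LYP-D3(BJ)/def2-SVP to B3LYP-D3(BJ)/def2-TZVP this step's barrier goes from 47.5 kcal/mol to 44.8 kcal/mol: by -2.7 kcal/mol. That move has a median of -2.8 kcal/mol in its class (164 steps computed alike) and runs from -3.6 kcal/mol to -2.3 kcal/mol in eight of ten: this step lies inside that span. In eight of ten or more of these steps the class's median, added to the barrier at B3LYP-D3(BJ)/def2-SVP, gave the barrier at B3LYP-D3(BJ)/def2-TZVP to within 0.8 kcal/mol: on a next step of the class computed alike allow for that much. For this step too the sum came within the allowance: 44.7 kcal/mol, 0.1 kcal/mol from its barrier at B3LYP-D3(BJ)/def2-TZVP; without the median added the miss is 2.7 kcal/mol; this step is itself among the 164 steps counted. B3LYP-D3(BJ)/def2-TZVP puts this step's barrier too low: on the same geometries ωB97M-V/def2-TZVP gives 54.3 kcal/mol.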